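Bonds to make and break, labels straight off the drawing: `C[C:7]#[N+:4][CH2-:5].C/[CH:6]=[CH:3]\CC#N>>C[C:7]1=[N:4][CH2:5][C@@H:3](CC#N)[C@H:6]1C`. The step drawn here, read from left to right, is a 1,3-dipolar cycloaddition of a nitrile ylide to an alkene. C7-C6 and C5-C3 are the new bonds, and C6-C3 drops to a single bond; the drawing has no bond that breaks outright. The ylide is a three-atom chain: C7 carries a methyl group and is triple-bonded to N4, which bears the formal plus charge, and N4 is singly bonded to C5, a methylene end with the formal minus charge. The alkene has its double bond between C6 and C3, with the two substituents drawn cis: C6 carries a methyl group and C3 a cyanomethyl group, and each of the two alkene carbons has one hydrogen. In the product a five-membered ring runs C7, N4, C5, C3, C6. C7 and N4 are double-bonded there, the formal charges are gone, and C3 and C6 are stereocentres, each drawn with a defined configuration. The zero of every barrier is the separated molecules; every barrier here is an electronic energy at B3LYP-D3(BJ)/def2-SVP; every structure stays as optimised in the gas phase; a solvent model changes the energy alone. In the gas phase this step's barrier is 2.0 kcal/mol; in a conductor-like polarizable continuum model of acetonitrile it is 4.9 kcal/mol, a shift of +2.9 kcal/mol with the change of medium. Taking the 166 counted steps of the class together, the median shift of the barrier is +1.8 kcal/mol; eight of ten lie between +0.8 kcal/mol and +2.7 kcal/mol; this step belongs to those counted and lies above that span. With a further step of the class in view, the barrier in the conductor-like model of acetonitrile is estimated as the one in the gas phase plus 1.8 kcal/mol; the margin that goes with the estimate is 1.0 kcal/mol, the farthest that the span runs from its median; the margin speaks of the shift alone and leaves open whether the continuum model is right; with 1.0 kcal/mol of margin on 1.8 kcal/mol, eight cases of ten share the sign of the shift, while its size runs from +0.8 kcal/mol to +2.7 kcal/mol. Carried out on this step, the rule gives 2.0 kcal/mol plus 1.8 kcal/mol, that is 3.8 kcal/mol, and the calculation in the conductor-like model of acetonitrile has 4.9 kcal/mol; the gap, 1.1 kcal/mol, lies outside the margin; with nothing added the gap would be 2.9 kcal/mol.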